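We begin with the bonds that have to be made and broken, and for that we need the drawing on the board: `C/[CH:9]=[N+:5](/C)[O-:7].CO[C:6](C)=[CH2:3]>>CO[C@@:6]1(C)[O:7][N:5](C)[C@H:9](C)[CH2:3]1`. Two new bonds form, C9-C3 and O7-C6. C9-N5 is drawn double on the left of the arrow and drops to a single bond in the product. C3-C6 is also drawn double on the left and also drops to a single bond.

Let us read the atoms around these bonds. C9 carries a hydrogen and a methyl group. N5 carries a methyl group and O7, with a formal plus on N5 and a formal minus on O7. In the other molecule, C6 carries a methoxy group and a methyl group, and C3 is the methylene end. In the drawn product, C6, O7, N5, C9 and C3 are joined in one ring, and no formal charges remain.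

The step drawn here, read from left to right, is a 1,3-dipolar cycloaddition of a nitrone to an alkene.

The saddle point and the minima on both sides were optimised at B3LYP-D3(BJ)/def2-SVP in the gas phase, and every other level we use here is a single point on those structures. In the optimised saddle point, the reacting atoms form a ring of five atoms, and its shape is exo. Endo and exo go by the alkene's methyl group here, and not by its ether group.

Now our open questions. How high is the barrier? What reaction energy stands beside it? And how far does each number differ from level to level?

We need a convention for the energies. The level is B3LYP-D3(BJ)/def2-SVP in the gas phase, the energies are given in electronic energy and a barrier is counted from the separated molecules, unless something else is named. For the climb to the saddle point, the calculation finds a barrier of 9.5 kcal/mol in electronic energy above the separated molecules at B3LYP-D3(BJ)/def2-SVP in the gas phase. For the whole step we have a -31.5 kcal/mol reaction energy in electronic energy between the separate, relaxed molecules of the two sides at B3LYP-D3(BJ)/def2-SVP in the gas phase.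

Next we take M06-2X/def2-TZVP as a single point on those structures. The two molecules now face a barrier of 17.1 kcal/mol in electronic energy above the separated molecules at M06-2X/def2-TZVP//B3LYP-D3(BJ)/def2-SVP in the gas phase. The whole step comes out with a -32.9 kcal/mol reaction energy in electronic energy between the separate, relaxed molecules of the two sides at M06-2X/def2-TZVP//B3LYP-D3(BJ)/def2-SVP in the gas phase. With B3LYP-D3(BJ)/def2-SVP as the reference, M06-2X/def2-TZVP//B3LYP-D3(BJ)/def2-SVP gives a barrier, counted from the separated molecules, that is 7.6 kcal/mol higher, in electronic energy in the gas phase.

We turn to ωB97X-D/def2-TZVP, again as a single point on those structures. What do we have for the climb here? The two molecules face a barrier of 18.2 kcal/mol in electronic energy above the separated molecules at ωB97X-D/def2-TZVP//B3LYP-D3(BJ)/def2-SVP in the gas phase. The whole step carries a -30.7 kcal/mol reaction energy in electronic energy between the separate, relaxed molecules of the two sides at ωB97X-D/def2-TZVP//B3LYP-D3(BJ)/def2-SVP in the gas phase. With B3LYP-D3(BJ)/def2-SVP as the reference, ωB97X-D/def2-TZVP//B3LYP-D3(BJ)/def2-SVP gives a barrier, counted from the separated molecules, that is 8.7 kcal/mol higher, in electronic energy in the gas phase.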